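In the reaction `C[C:7](=O)[NH2:6].N/[N:4]=[CH:5]\N>>C[C:7](=O)[N:4](N)[CH:5](N)[NH2:6]`, C7 bears a methyl group and a doubly bonded oxygen besides its amino nitrogen N6, while N4 and C5 of the partner each bear an amino group and are joined by a double bond. C5 also carries one hydrogen, and N6 carries two. Comparing the two sides, N6-C5 and C7-N4 form, C7-N6 breaks, and C5-N4 drops to a single bond. N6 thus passes from C7 to C5, and N4 ends up bonded to both carbons. The atoms C7, N6, C5 and N4 form a ring of four atoms at the transition state.

The forecaster reasoned that this exchange would be costly. Making C7 tetrahedral should cost energy, and the double bond between C5 and N4 would have to stretch. The forecaster judged the ring poorly aligned for orbital overlap. The forecaster assumed that the amino groups would give only partial relief. The forecaster inferred a figure for the barrier from these costs.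

The forecaster reasoned that the attack of N4 on C7 would trigger the step. A tetrahedral C7 should then loosen C7-N6. The forecaster argued that an acylated N6 would be a poor nucleophile toward C5, so C7-N6 should break ahead of N6-C5 forming. The transition state should therefore sit past the midpoint, with C7-N4 nearly made, C7-N6 stretched and N6-C5 still long. The forecaster concluded that the path would run in two stages through a single saddle.

What the calculation offers is a set of points along one path, and this discussion keeps to those. Energies are given in electronic energy at B3LYP-D3(BJ)/def2-SVP in the gas phase, unless something else is named, and a barrier is counted from the complex of the two partners. Charges are IAO charges and bond orders are Wiberg bond orders in the IAO basis. Three bonds are followed from the reactant end: N6-C5, C7-N4 and C7-N6. At 1% of the stretch of the path in which the bonds change the electronic energy at B3LYP-D3(BJ)/def2-SVP in the gas phase is 16.0 kcal/mol above the complex of the two partners, with N6-C5 at 2.75 Å (bond order 0.01), C7-N4 at 2.40 Å (0.06), C7-N6 at 1.39 Å (1.15).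

Where does the transition state lie? The transition state comes at 50% of the stretch of the path in which the bonds change. The blind forecast that the transition state would be late does not hold: judged by how far the bond changes have come, the transition state is central. How high is this saddle point? The calculation gives a barrier in electronic energy above the complex of the two partners at B3LYP-D3(BJ)/def2-SVP in the gas phase that comes to 48.9 kcal/mol. Beside it stands a barrier in electronic energy above the complex of the two partners at ωB97M-V/def2-TZVP//B3LYP-D3(BJ)/def2-SVP in the gas phase that comes to 47.3 kcal/mol. Regarding the height, the blind forecast of 42.0 kcal/mol for the barrier in electronic energy above the complex of the two partners at B3LYP-D3(BJ)/def2-SVP in the gas phase was 6.9 kcal/mol too low.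

Do the bonds change together or one after the other? C7-N4 reaches half of its change at 40% of the stretch of the path in which the bonds change, N6-C5 reaches half of its change at 51% of that stretch, and C7-N6 reaches half of its change at 55% of that stretch. At the transition state, C7-N4 is further along than C7-N6, and N6-C5 and C7-N6 are about equally far along at the transition state. On the sequence, the blind forecast that C7-N6 would change before N6-C5 along the path stays open: the calculation does not settle it. As regards the shape of the path, the forecast that the path would run in two stages does not hold: along the path the bonds change in one stage.

The bonds N6-C5, C7-N4 and C7-N6 are read a second time. At 100% of the stretch of the path in which the bonds change the electronic energy at B3LYP-D3(BJ)/def2-SVP in the gas phase is 19.7 kcal/mol above the complex of the two partners, with N6-C5 at 1.47 Å (bond order 0.99), C7-N4 at 1.43 Å (1.04), C7-N6 at 2.45 Å (0.04). The point at 100% of that stretch is not the path's end: its energy stands 13.3 kcal/mol above the minimum at the product end of the path. The step has a reaction energy in electronic energy between the minima at the two ends of the path at B3LYP-D3(BJ)/def2-SVP in the gas phase that comes to 6.4 kcal/mol.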